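`CC[c:5]1o[cH:7][cH:1][cH:4]1.CC(=O)/[CH:9]=[CH:2]/Cl`

One group separates these two reactions: C5 of the five-membered ring carries an ethyl group in `CCc1ccco1` and a bromine atom in `Brc1ccco1`, and the partner in both is `CC(=O)/C=C/Cl`. The ethyl case runs as `CC[c:5]1o[cH:7][cH:1][cH:4]1.CC(=O)/[CH:9]=[CH:2]/Cl>>CC[C@@:5]12O[C@@H:7]([CH:1]=[CH:4]1)[C@@H:9](C(C)=O)[C@@H:2]2Cl`. Reading the drawn structures, C5-C2 and C7-C9 form, where C2 is the alkene carbon bearing chlorine and C9 the one bearing the acetyl group. C7 stands on the other side of the ring oxygen from C5. C2-C9 drops to a single bond, C5-C4 and C1-C7 drop to single bonds, and C4-C1 rises to a double bond. The varied group stands directly on an atom that gains a bond.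

A change at that position raises questions, and each one needs a number. Does the barrier differ between the members at all, and in which direction? Does the change touch only the bond forming at C5, or also the one forming at C7? Does the charge on C5 differ?

The barrier comes at the start, and a barrier needs a convention: energies are given in electronic energy at ωB97M-V/def2-TZVP//B3LYP-D3(BJ)/def2-SVP in the gas phase, unless something else is named, and a barrier is counted from the separated molecules. With that fixed, going from the ethyl member to the bromo member raises the barrier in electronic energy above the separated molecules at ωB97M-V/def2-TZVP//B3LYP-D3(BJ)/def2-SVP in the gas phase by 1.2 kcal/mol, from 18.9 kcal/mol to 20.1 kcal/mol.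

The transition states themselves have to be examined next. Throughout, by bond order is meant the Wiberg bond order in the IAO basis, by charge the IAO charge, at B3LYP-D3(BJ)/def2-SVP. Where on the path does each one stand? In the calculation, the transition state is central in both members.

Now the new bonds, one at a time. How far has C5-C2, at the carbon with the varied group, come in each member? And C7-C9, at the other end of the ring? What of the charges on the other reacting atoms? Across these sites, the two members are about the same in the share of its change in bond order that C5-C2 has made, the share of its change in bond order that C7-C9 has made, the charge on C7, the charge on C2 and the charge on C9, all at the transition state.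

That leaves C5, the atom where the change was made. Does its charge differ between the two? At that atom, the charge on C5 at the transition state of the ethyl member, 0.20 e, is more positive than that at the transition state of the bromo member, 0.11 e.

Where does each step end? Both products keep the varied group on C5, now a saturated carbon bonded to the ring oxygen. For the energy of the whole step, the reaction energy in electronic energy between the separate, relaxed molecules of the two sides at ωB97M-V/def2-TZVP//B3LYP-D3(BJ)/def2-SVP in the gas phase for the ethyl member, -14.2 kcal/mol, and that for the bromo member, -14.8 kcal/mol, are about the same.

One check remains: does the order of the two barriers depend on the method behind the energies? For comparison, the barrier in electronic energy above the separated molecules at B3LYP-D3(BJ)/def2-SVP in the gas phase for the ethyl member, 15.2 kcal/mol, is lower than that for the bromo member, 16.8 kcal/mol.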